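I start with the drawing: `C[C@@H:5]1[C:7](=O)[O:1][CH2:4][CH:2]=[C:3]1C(F)(F)F>>C/[CH:5]=[C:3](/C(F)(F)F)[CH:2]=[CH2:4].O=[C:7]=[O:1]`. The ring has six atoms. A methyl group and a hydrogen sit on C5. The trifluoromethyl group sits on C3. C2 and C3 share the ring double bond. C4 is a methylene carbon bonded to O1. C7 is the carbonyl carbon, bonded to C5 and O1.

Now I commit to the bonds. C5-C7 breaks. C4-O1 breaks. C5-C3 rises to a double bond. C2-C4 rises to a double bond. O1-C7 rises to a double bond. C3-C2 drops to a single bond. C7 and its two oxygens become carbon dioxide. C5, C3, C2 and C4 become the diene.

As drawn, from left to right, this step is a retro-hetero-Diels-Alder loss of carbon dioxide from a 3,6-dihydro-2-pyranone to a diene.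

How hard is this climb? I take the forecaster's reasoning first. The forecaster reasoned that this loss of carbon dioxide should be a hard thermal process, since two strong bonds had to break. The forecaster thought that the trifluoromethyl group on C3 would drain the alkene that feeds the reorganization. It reasoned that the methyl group on C5 should help the new double bond. The forecaster concluded that the fluorinated group should weigh slightly heavier.

And the energy of the whole step? The forecaster expected carbon dioxide and a conjugated diene to drive it. It thought that trading two single bonds for two pi bonds should cost energy. The forecaster concluded that the step should run modestly downhill.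

Now I need terms for the numbers: unless something else is named, an energy here is an electronic energy at ωB97M-V/def2-TZVP on geometries from B3LYP-D3(BJ)/def2-SVP in the gas phase, and a barrier is counted from the reactant at its lowest located minimum. The saddle point lies at a barrier of 54.1 kcal/mol in electronic energy above the reactant at its lowest located minimum at ωB97M-V/def2-TZVP//B3LYP-D3(BJ)/def2-SVP in the gas phase. The blind forecast of 44.0 kcal/mol for the barrier in electronic energy above the reactant at its lowest located minimum at ωB97M-V/def2-TZVP//B3LYP-D3(BJ)/def2-SVP in the gas phase was 10.1 kcal/mol too low.

Next I check the starting point. The minimum at the reactant end of the path is a zero of its own. The same saddle point then has a barrier of 54.2 kcal/mol in electronic energy above the minimum at the reactant end of the path at ωB97M-V/def2-TZVP//B3LYP-D3(BJ)/def2-SVP in the gas phase.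

Then I change the method and keep the structures. On the geometries optimised at B3LYP-D3(BJ)/def2-SVP, the saddle point's and those of the minima on both sides, the barrier in electronic energy above the reactant at its lowest located minimum in the gas phase comes to 47.8 kcal/mol at B3LYP-D3(BJ)/def2-SVP, 56.9 kcal/mol at M06-2X/6-31G(d), 55.4 kcal/mol at M06-2X/def2-TZVP, 52.8 kcal/mol at ωB97X-D/def2-TZVP and 54.1 kcal/mol at ωB97M-V/def2-TZVP.

I take the shifts one at a time. The first: going from B3LYP-D3(BJ)/def2-SVP to M06-2X/6-31G(d)//B3LYP-D3(BJ)/def2-SVP, in electronic energy in the gas phase, raises the barrier, counted from the reactant at its lowest located minimum, by 9.2 kcal/mol. The second: going from B3LYP-D3(BJ)/def2-SVP to M06-2X/def2-TZVP//B3LYP-D3(BJ)/def2-SVP, in electronic energy in the gas phase, raises the barrier, counted from the reactant at its lowest located minimum, by 7.6 kcal/mol. The third: going from B3LYP-D3(BJ)/def2-SVP to ωB97X-D/def2-TZVP//B3LYP-D3(BJ)/def2-SVP, in electronic energy in the gas phase, raises the barrier, counted from the reactant at its lowest located minimum, by 5.0 kcal/mol.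

Last, I go to where the step leads, to carbon dioxide and the diene. The two ends of the path give a -1.2 kcal/mol reaction energy in electronic energy between the minima at the two ends of the path at ωB97M-V/def2-TZVP//B3LYP-D3(BJ)/def2-SVP in the gas phase. The same two ends also carry a -1.7 kcal/mol reaction energy in electronic energy between the minima at the two ends of the path at B3LYP-D3(BJ)/def2-SVP in the gas phase.

Now I let the two products part and relax. The calculation then has a 1.2 kcal/mol reaction energy in electronic energy between the separate, relaxed molecules of the two sides at ωB97M-V/def2-TZVP//B3LYP-D3(BJ)/def2-SVP in the gas phase. The blind forecast of -6.0 kcal/mol for the reaction energy in electronic energy between the separate, relaxed molecules of the two sides at ωB97M-V/def2-TZVP//B3LYP-D3(BJ)/def2-SVP in the gas phase was 7.2 kcal/mol too low.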